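The forecaster could see the two structures, the bonds that change, the level and the medium, but it could see no computed number. The reaction as drawn is `[H]/N=[CH:9]/[CH:8]=[N:4]\[H]>>N=[C:9]=[CH:8][NH2:4]`. H9 sits on C9 in the reactant and on N4 in the product, and C8 links these two atoms. C9-H9 breaks and N4-H9 forms in the same step, while C8-C9 rises to a double bond and C8-N4 drops to a single bond. H9, C9, C8 and N4 make up a ring of four atoms at the transition state.

The forecaster reasoned that a four-centre hydrogen shift of this kind would be costly. It reasoned that the partial bonds to H9 would be very bent, that orbital overlap would be poor, and that the carbon holding H9 would offer no lone pair to assist. The forecaster judged that the barrier should lie near those of imine-to-enamine tautomerizations in the gas phase. The reactant was expected to be a reasonably stable conjugated system with two carbon-nitrogen double bonds. The cumulated product was expected to be less stable, even with some compensation from its amino group. The forecaster concluded that the step should be noticeably endothermic, and that the transition state should therefore resemble the product. H9 should by then be largely detached from C9 and should stand fairly close to N4. The breaking bond was expected to be strongly stretched, and the forming bond should be only modestly longer than a normal one. The forecaster judged that the transition state would be late.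

For the energies, what follows is electronic energy at ωB97M-V/def2-TZVP on geometries from B3LYP-D3(BJ)/def2-SVP in the gas phase wherever nothing else is named, with each barrier counted from the minimum at the reactant end of the path. The calculation arrives at a reaction energy in electronic energy between the minima at the two ends of the path at ωB97M-V/def2-TZVP//B3LYP-D3(BJ)/def2-SVP in the gas phase that comes to 12.6 kcal/mol. The step has to cross a 94.4 kcal/mol barrier in electronic energy above the minimum at the reactant end of the path at ωB97M-V/def2-TZVP//B3LYP-D3(BJ)/def2-SVP in the gas phase. The blind forecast of 66.0 kcal/mol for the barrier in electronic energy above the minimum at the reactant end of the path at ωB97M-V/def2-TZVP//B3LYP-D3(BJ)/def2-SVP in the gas phase lies 28.4 kcal/mol under the calculated value.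

The saddle point of this path has a single imaginary frequency of 2022i cm-1. Of the stretching of the two forming and breaking bonds in the imaginary mode, N4-H9 makes up 60%. The hydrogen on C9 starts with C9-H9 measuring 1.11 Å at the reactant end of the path. Next comes C9-H9 measuring 1.50 Å at the transition state. The forecast of 1.50 Å for C9-H9 is exactly the calculated value and counts as a hit. On the nitrogen side, the optimised structure has N4-H9 measuring 1.48 Å. The forecast of 1.30 Å for N4-H9 is 0.18 Å shorter than the calculated value. The same bond reaches N4-H9 measuring 1.02 Å at the product end of the path.

The bond orders are of Wiberg's kind, in the IAO basis and the charges are IAO charges, at B3LYP-D3(BJ)/def2-SVP. The two bonds to H9 carry a bond order of 0.44 for N4-H9 at the transition state and a bond order of 0.44 for C9-H9. The skeleton has a bond order of 1.44 for C8-C9 and a bond order of 1.41 for C8-N4. The migrating atom goes from a charge of 0.10 e on H9 at the reactant end of the path to a charge of 0.09 e on H9 at the transition state. The nitrogen goes from a charge of -0.38 e on N4 at the reactant end of the path to a charge of -0.42 e on N4 at the transition state. N4-H9 stands at 48% of its change in bond order, and C9-H9 stands at 52% of its change in bond order. The two forming and breaking bonds have made 50% of their change in bond order on average. The calculation also yields a synchronicity of 0.96 at the transition state. At the transition state, C9-H9 and N4-H9 are about equally far along, and the path runs in one stage. On the position of the saddle point along the path, the blind forecast that the transition state would be late does not hold: the saddle point is central.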